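The bonds to settle in `Br[C:2]([CH:4]=[CH2:7])=[CH2:3].CC(C)OC[CH:6]=[O:1]>>CC(C)OC[C@@H:6]1[CH2:7][CH:4]=[C:2](Br)[CH2:3][O:1]1` are C7-C6 and C3-O1, which form. No bond breaks as drawn. C6-O1 drops to a single bond, C7-C4 and C2-C3 drop to single bonds, and C4-C2 rises to a double bond. As drawn, from left to right, this step is a hetero-Diels-Alder reaction of a diene with a heterodienophile. Partner A is `[CH2:7]=[CH:4][C:2](=[CH2:3])Br`, which bears C2, C3, C4 and C7, and partner B is `CC(C)OC[CH:6]=[O:1]`, which bears O1 and C6. Bromine stands on C2 and stays there in the product. C6 bears a hydrogen and a methylene group linked through oxygen to an isopropyl group. The new ring of the product has six atoms, O1, C3, C2, C4, C7 and C6, with its double bond between C4 and C2.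

Several questions are open. How long are the two forming bonds at the saddle point, and how far has each come? Which partner gives electrons to the other? What does it cost to bend each partner into shape, how high is the barrier, and where does the step end?

The reacting atoms form a ring of six atoms in this exo transition state. The optimised saddle point, with a single imaginary frequency of 548i cm-1, has C7-C6 at 2.05 Å and C3-O1 at 2.03 Å at the transition state. The path closes with C7-C6 at 1.53 Å at the product end of the path and C3-O1 at 1.41 Å. Charges are IAO charges and bond orders are Wiberg bond orders in the IAO basis, at B3LYP-D3(BJ)/def2-SVP. C7-C6 has made 46% of its change in bond order at the transition state, and C3-O1 has made 36% of its change in bond order. On average the two forming bonds stand at 41% of their change in bond order, and this is a central transition state. The path runs in one stage. Within the old framework of partner A, the saddle point shows a C4-C2 bond order of 1.39 at the transition state, a C7-C4 bond order of 1.43 and a C2-C3 bond order of 1.47, and the aldehyde group of partner B has a C6-O1 bond order of 1.44.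

The frontier orbitals offer two pairings, with either partner as the giver. The gap from the HOMO of partner A to the LUMO of partner B at B3LYP-D3(BJ)/def2-SVP, 5.9 eV, is larger than the gap from the HOMO of partner B to the LUMO of partner A at B3LYP-D3(BJ)/def2-SVP, 5.5 eV. At the aldehyde oxygen the calculation places O1 with a charge of -0.38 e at the reactant end of the path beside O1 with a charge of -0.44 e at the transition state. The methylene end of partner A shows C3 with a charge of -0.27 e at the reactant end of the path beside C3 with a charge of -0.13 e at the transition state.

The energy questions come next. Unless something else is named, barriers are counted from the separated molecules and given in free energy (low modes after Grimme, 1 M), in the gas phase, at PBE0-D3(BJ)/def2-TZVP//B3LYP-D3(BJ)/def2-SVP. The calculation gives a 35.0 kcal/mol barrier at PBE0-D3(BJ)/def2-TZVP//B3LYP-D3(BJ)/def2-SVP in the gas phase, in free energy (low modes after Grimme, 1 M), above the separated molecules. What does the bending of each partner cost? The electronic distortion energy of partner A at B3LYP-D3(BJ)/def2-SVP in the gas phase, 25.0 kcal/mol, is larger than that of partner B, 15.3 kcal/mol. How does that cost meet the attraction between the partners? The 25.0 kcal/mol of electronic energy to distort partner A, the 15.3 kcal/mol of electronic energy to distort partner B and the electronic interaction energy of -21.5 kcal/mol between them add up to the barrier of 18.8 kcal/mol in electronic energy above the separated molecules at B3LYP-D3(BJ)/def2-SVP in the gas phase. The step closes with a reaction energy of -14.6 kcal/mol at PBE0-D3(BJ)/def2-TZVP//B3LYP-D3(BJ)/def2-SVP in the gas phase, in free energy (low modes after Grimme, 1 M), between the separate, relaxed molecules of the two sides.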